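I begin with the bonds that change, and I want the drawing in front of me. `[CoH:3]<-1(<-[P:2](C)(c2ccccc2)C)(<-[CH2:5]=[CH:6]1CSc1c2c(n(nc2)CC2CC2)ncn1)(<-[C-]#[O+])<-[C-:1]#[O+]>>[Co:3]([CH2:5][CH2:6]CSc1c2c(ncn1)n(CC1CC1)nc2)(<-[P:2](c1ccccc1)(C)C)(<-[C-]#[O+])<-[C-:1]#[O+]`. C6-H3 forms, and Co3-H3 and Co3-C6 pass into an agostic contact. The drawing shows an insertion of an alkene into a cobalt-hydrogen bond that gives the linear alkyl. What sits on the metal? In the starting complex Co3 carries dimethylphenylphosphine and two carbon monoxide ligands. H3 and the alkene of C5 and C6 complete the set. The origin of structures and energies is OrbMol v2 (a neural network potential); OrbMol v2 was fitted to ωB97M-V/def2-TZVPD, and a small network taught at this level on like steps corrected both geometries and energies. C6 carries a thioether arm ending in a pyrazolopyrimidine with a cyclopropylmethyl group on a ring nitrogen. Back to the metal now. Where is the phosphorus? At the start P2 stands beside H3 on Co3, and at the end it still stands beside H3.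

The forecaster was given the structures, the type of step, the method and a remark on the start, but no number. The forecaster reasoned that, with H3 beside the bulky phosphine and the alkene out of line with the Co3-H3 bond, the alkene had to turn about its bond to the metal before H3 could reach C6, at some cost in back-donation. It judged the alkene only moderately held, as the two carbonyls compete for the same electron density, and it expected the turning and the transfer to merge into one modest climb. It took the electron-rich phosphine to firm up the metal-hydrogen bond a little, yet it still judged the hydrogen fairly mobile on a late first-row metal. It reasoned that hydrogen migration to an alkene on cobalt is usually easy, often with an agostic-like saddle point, and that the substituent on C6 added some crowding near the forming bond. It expected a fairly early to central saddle point, with H3 still clearly on the metal. It judged the end formally unsaturated, yet it expected the new primary alkyl bond and the new carbon-hydrogen bond, helped by an agostic contact or by the nearby sulfur reaching the vacant site, to make the step mildly exothermic.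

Now the calculation. What does the climb cost? Values are gas-phase electronic energy, counted from the starting minimum. I read a 12.3 kcal/mol barrier. The barrier belongs to a single starting conformer. Now the forecast's figure. For the barrier the guess was 12.0 kcal/mol, 0.3 kcal/mol too low. And the end of the step? The end lies 5.1 kcal/mol above the start, and I note 7.2 kcal/mol for the reverse step. The guess of -4.0 kcal/mol for the end minus the start proved 9.1 kcal/mol too low. Where does the hydrogen finish? At the end H3 and C6 are held by Co3 in an agostic contact that is not drawn.

Now the saddle point itself. How far has H3 come toward C6? C6-H3 is 1.66 Å at the saddle and 1.17 Å at the end. For C6-H3 at the saddle point the guess stood at 1.68 Å, 0.02 Å too long. And the bond it leaves? Co3-H3 is 1.47 Å at the start, 1.49 Å at the transition state and 1.74 Å at the end. For Co3-H3 at the transition state the guess came to 1.55 Å, 0.06 Å too long. What happens on the carbon side? At the saddle point Co3-C6 measures 2.09 Å; it is 2.06 Å at the start and 2.21 Å at the end. And the other alkene carbon? At the transition state Co3-C5 is 2.03 Å, at the end 1.95 Å. Does the alkene bond stretch? At the transition state C6-C5 comes to 1.41 Å; it is 1.40 Å at the start and 1.50 Å at the end. I check a carbonyl too. Co3-C1 comes to 1.77 Å in the transition state, against 1.81 Å at the start and 1.76 Å at the end. Now the angles. At the saddle point the angle C5-Co3-H3 comes to 85°, and the angle Co3-H3-C6 measures 83° at the saddle. And the turn the forecaster cared about? The alkene starts turned across the bond from Co3 to H3 and has not fully lined up at the saddle point.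

I still owe the caveats. The complex was treated as a singlet throughout. Zero-point energy is left out of the electronic energies, and a hydrogen moves in this step. One arrangement of the ligands was computed. No other reactive group of the molecule was tested. The other steps of the cycle were not calculated. The calculation did not choose which carbon ends on cobalt; the drawing set it.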